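A: The forecaster had the structures, the bonds that change, the level and the medium. It saw no number of the calculation. The reaction as drawn was this: `C(N)CCC[C@](N)([C:9]([O-:6])=O)C=C.c1(F)ccc([CH2:8][Br:4])cc1>>c1cc([CH2:8][O:6][C:9]([C@](C=C)(CCCCN)N)=O)ccc1F.[Br-:4]`.

B: What class of step is that?

A: In kind, the step is an SN2 attack on an alkyl halide by a carboxylate.

B: Read the drawing for me.

A: O6 bears the formal negative charge on the carboxylate of the substrate. C8 is the methylene carbon between the fluorinated ring and Br4. O6-C8 forms and C8-Br4 breaks. The substrate also carries two amino groups and a vinyl group.

B: What height did the forecaster reason toward?

A: The forecaster judged the carboxylate a weak nucleophile and expected a barrier from that. Bromide should be a good leaving group, and the step should be clearly exothermic. The ring should lower the barrier further because it would conjugate with the nearly planar carbon at the transition state.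

B: Did anything count against that?

A: The forecaster argued that the amino groups would tie up the carboxylate and raise the barrier slightly.

B: And the geometry it pictured?

A: The forecaster expected a somewhat early transition state with an expanded centre at the benzylic carbon. It expected a stretched C8-Br4 bond. It also expected O6-C8 to be long for a weak nucleophile approaching early.

B: Now the calculation.

A: The origin of both geometries and energies is OrbMol v2, which is a neural network potential. Gas-phase electronic energy is meant, counted from the two partners' complex, except where stated. For this step the calculation gives a barrier that comes to 12.7 kcal/mol. The blind guess of 12.0 kcal/mol for the barrier came out 0.7 kcal/mol too low. The barrier comes from one starting conformer.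

B: What does the saddle point look like?

A: The charges and the Wiberg bond orders are those of GFN2-xTB. The optimised structure shows an angle O6-C8-Br4 of 167° in the transition state. The substrate has given up charge at the transition state, and the fluorobenzyl bromide has taken up charge at the transition state.

B: Take the new bond.

A: For this bond the computation shows O6-C8 of length 1.43 Å at the product end of the path and O6-C8 at 2.08 Å in the transition structure. The forecast of 2.05 Å for O6-C8 turned out 0.03 Å too short. Its partner figure is a bond order of 0.27 for O6-C8, and the neighbouring carboxylate bond shows a bond order of 1.39 for C9-O6.

B: And the bond to bromine?

A: The saddle point carries a bond order of 0.50 for C8-Br4. This bond has C8-Br4 of length 1.98 Å at the start of the path and C8-Br4 at 2.45 Å at the saddle. The guess of 2.36 Å for C8-Br4 proved 0.09 Å too short. The potential mimics ωB97M-V in def2-TZVPD.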